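What sits on the reacting atoms? In the diene `Cl[c:3]1[cH:6][cH:2][cH:5]o1` the chlorine stands on C3, next to the ring oxygen, while C5 on the other side of the oxygen bears only hydrogen. In the dienophile `C/[CH:7]=[CH:9]/C#N` the cyano group stands on C9 and the methyl group on C7.

Which bonds must change? C3-C9 forms and C5-C7 forms, and the product `C[C@@H:7]1[C@H:5]2[CH:2]=[CH:6][C@:3](Cl)(O2)[C@H:9]1C#N` is a bicycle in which the oxygen bridges C3 and C5. In the drawn structures C6-C2 rises to a double bond, and C9-C7 drops to a single bond. The reacting atoms form a ring of six atoms at the transition state, and the path is the endo one.

How high should the climb be? The forecaster reasoned that a furan is a poor diene, since the addition gives up the stabilization of its ring. It thought that the chlorine on C3 would do little either way. The cyano group was expected to make the dienophile a reasonable partner, and the methyl group on C7 was expected to dampen that help. For the reaction energy the forecaster argued that the lost ring stabilization and the bicyclic frame should leave only a mild release of energy.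

For the energies a convention is needed: the level is ωB97M-V/def2-TZVP//B3LYP-D3(BJ)/def2-SVP in the gas phase and the energies are given in electronic energy, unless something else is named; a barrier is counted from the separated molecules. At the saddle point the calculation finds a 20.6 kcal/mol barrier in electronic energy above the separated molecules at ωB97M-V/def2-TZVP//B3LYP-D3(BJ)/def2-SVP in the gas phase. On the height of the climb, the blind forecast of 24.5 kcal/mol for the barrier in electronic energy above the separated molecules at ωB97M-V/def2-TZVP//B3LYP-D3(BJ)/def2-SVP in the gas phase came out 3.9 kcal/mol too high. Across the step as a whole there is a -15.3 kcal/mol reaction energy in electronic energy between the separate, relaxed molecules of the two sides at ωB97M-V/def2-TZVP//B3LYP-D3(BJ)/def2-SVP in the gas phase. The blind forecast of -9.5 kcal/mol for the reaction energy in electronic energy between the separate, relaxed molecules of the two sides at ωB97M-V/def2-TZVP//B3LYP-D3(BJ)/def2-SVP in the gas phase came out 5.8 kcal/mol too high.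

What does the kind of energy do to this number? As the opening move, going from electronic energy to electronic energy with zero-point energy at B3LYP-D3(BJ)/def2-SVP in the gas phase raises the barrier, counted from the separated molecules, by 1.4 kcal/mol. The enthalpy of activation is the difference in heat content between the saddle point and the reactants, thermal terms included. For this kind, going from electronic energy to enthalpy at B3LYP-D3(BJ)/def2-SVP in the gas phase moves the barrier, counted from the separated molecules, by 0.6 kcal/mol, which counts as about the same. With the free energy, going from electronic energy to free energy (harmonic, 1 atm) at B3LYP-D3(BJ)/def2-SVP in the gas phase raises the barrier, counted from the separated molecules, by 14.6 kcal/mol. The same saddle point then carries a 35.3 kcal/mol barrier in free energy (harmonic, 1 atm) above the separated molecules at ωB97M-V/def2-TZVP//B3LYP-D3(BJ)/def2-SVP in the gas phase. Treating the low modes differently yields a 35.7 kcal/mol barrier in free energy (low modes after Grimme, 1 atm) above the separated molecules at ωB97M-V/def2-TZVP//B3LYP-D3(BJ)/def2-SVP in the gas phase. Changing the standard state as well leaves a 33.8 kcal/mol barrier in free energy (low modes after Grimme, 1 M) above the separated molecules at ωB97M-V/def2-TZVP//B3LYP-D3(BJ)/def2-SVP in the gas phase.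

What do other levels make of the same geometries? Side by side, on the geometries optimised at B3LYP-D3(BJ)/def2-SVP, the saddle point's and those of the minima on both sides, the barrier in electronic energy above the separated molecules in the gas phase comes to 17.1 kcal/mol at B3LYP-D3(BJ)/def2-SVP, 26.1 kcal/mol at B3LYP/6-31G(d), 19.6 kcal/mol at ωB97X-D/def2-SVP and 20.6 kcal/mol at ωB97M-V/def2-TZVP. Against the geometry's own level, going from B3LYP-D3(BJ)/def2-SVP to ωB97X-D/def2-SVP//B3LYP-D3(BJ)/def2-SVP, in electronic energy in the gas phase, raises the barrier, counted from the separated molecules, by 2.5 kcal/mol. For the remaining functional, going from B3LYP-D3(BJ)/def2-SVP to B3LYP/6-31G(d)//B3LYP-D3(BJ)/def2-SVP, in electronic energy in the gas phase, raises the barrier, counted from the separated molecules, by 9.0 kcal/mol.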